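Let us start with the bonds, with the step drawn in front of us: `Fc1c(F)c(F)c(N2C[C:2](=[O+:8][O-:6])C2)c(F)c1F>>Fc1c(F)c(F)c(N2C[C:2]3(C2)[O:6][O:8]3)c(F)c1F`. C2-O6 forms. C2-O8 drops to a single bond. On the left, O8 carries the formal plus charge, O6 carries the formal minus charge, and O8 is double-bonded to C2. On the right the formal charges are gone, and C2 is bonded to both O6 and O8, which stay bonded to each other. The product holds a three-membered ring. The four-membered ring with its nitrogen, and the pentafluorophenyl group on that nitrogen, appear unchanged on both sides. As drawn, from left to right, this step is a closure of a carbonyl oxide to a dioxirane.

Now to where the geometries come from. The saddle point and the minima on both sides are optimised at B3LYP-D3(BJ)/def2-SVP in the gas phase. Every other level on our board is a single point on those geometries. What do we want to ask of them? How high is the barrier at the level of the geometries? What happens to that barrier when we change the basis set, and what happens when we change the functional? How far apart do the numbers stand from one level to the next?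

One convention goes on the board before any energy: energies are given in electronic energy at B3LYP-D3(BJ)/def2-SVP in the gas phase and a barrier is counted from the reactant at its lowest located minimum, unless something else is named.

We take the shifts first, each counted from the level of the geometries. We begin with the two levels that use the other basis set. From B3LYP-D3(BJ)/def2-SVP to B3LYP/6-31G(d)//B3LYP-D3(BJ)/def2-SVP the barrier, counted from the reactant at its lowest located minimum, falls by 1.2 kcal/mol (this shift includes the effect of dropping the dispersion correction); both barriers are in electronic energy in the gas phase. The second of these two keeps the functional of the geometries. From B3LYP-D3(BJ)/def2-SVP to B3LYP-D3(BJ)/6-31G(d)//B3LYP-D3(BJ)/def2-SVP the barrier, counted from the reactant at its lowest located minimum, falls by 1.3 kcal/mol; both barriers are in electronic energy in the gas phase. Then we return to the basis set of the geometries and change the functional. From B3LYP-D3(BJ)/def2-SVP to PBE0-D3(BJ)/def2-SVP//B3LYP-D3(BJ)/def2-SVP the barrier, counted from the reactant at its lowest located minimum, moves by 1.0 kcal/mol: the two values count as about the same; both barriers are in electronic energy in the gas phase.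

Now the barriers themselves, in the same order, with the level of the geometries at the head of the list. The calculation gives a barrier that comes to 18.7 kcal/mol above the reactant at its lowest located minimum, in electronic energy at B3LYP-D3(BJ)/def2-SVP in the gas phase. For the first single point we write down a barrier that comes to 17.5 kcal/mol above the reactant at its lowest located minimum, in electronic energy at B3LYP/6-31G(d)//B3LYP-D3(BJ)/def2-SVP in the gas phase. The second single point carries a barrier that comes to 17.4 kcal/mol above the reactant at its lowest located minimum, in electronic energy at B3LYP-D3(BJ)/6-31G(d)//B3LYP-D3(BJ)/def2-SVP in the gas phase. The last entry in this column is a barrier that comes to 19.7 kcal/mol above the reactant at its lowest located minimum, in electronic energy at PBE0-D3(BJ)/def2-SVP//B3LYP-D3(BJ)/def2-SVP in the gas phase.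

The far end of the path is still open. Where does the product stand relative to the reactant? We start again from the level of the geometries, with a -25.3 kcal/mol reaction energy between the reactant and the product, each at its lowest located minimum, in electronic energy at B3LYP-D3(BJ)/def2-SVP in the gas phase. The first single point carries a -25.9 kcal/mol reaction energy between the reactant and the product, each at its lowest located minimum, in electronic energy at B3LYP/6-31G(d)//B3LYP-D3(BJ)/def2-SVP in the gas phase. The second shows a -25.8 kcal/mol reaction energy between the reactant and the product, each at its lowest located minimum, in electronic energy at B3LYP-D3(BJ)/6-31G(d)//B3LYP-D3(BJ)/def2-SVP in the gas phase. Closing the column, we write a -28.6 kcal/mol reaction energy between the reactant and the product, each at its lowest located minimum, in electronic energy at PBE0-D3(BJ)/def2-SVP//B3LYP-D3(BJ)/def2-SVP in the gas phase.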